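`C[S@@:4]([CH2:5][C:3](Cl)=[CH2:6])=[N:1]C(=O)C(F)(F)F`

Start with what sits where. N1 carries the trifluoroacetyl group and is bound to S4. S4 also carries a methyl group and C5, the end of an allyl unit, and the chlorine sits on C3, the middle carbon of that unit. The step as drawn: `C[S@@:4]([CH2:5][C:3](Cl)=[CH2:6])=[N:1]C(=O)C(F)(F)F>>C[S:4][N:1](C(=O)C(F)(F)F)[CH2:6][C:3](Cl)=[CH2:5]`. As drawn, from left to right, this step is a [2,3] rearrangement of an allyl sulfilimine to an N-allyl sulfenamide. C6-N1 forms and C5-S4 breaks, while C6-C3 drops to a single bond and C3-C5 rises to a double bond. The sulfur keeps its methyl group and stays on N1.

The forecaster reasoned that the trifluoroacetyl group would make N1 a weaker nucleophile and raise the barrier. It reasoned that the weak C5-S4 bond would keep the barrier from going higher. The forecaster pictured a trade of a weak polarized sulfur-nitrogen double bond and a weak sulfur-carbon bond for a strong carbon-nitrogen bond and a sulfur-nitrogen single bond. It concluded that this trade should be clearly downhill.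

Now for real energies: the level is ωB97M-V/def2-TZVP//B3LYP-D3(BJ)/def2-SVP in the gas phase, the energies are given in electronic energy and a barrier is counted from the reactant at its lowest located minimum, unless something else is named. This step faces a barrier that comes to 23.5 kcal/mol above the reactant at its lowest located minimum, in electronic energy at ωB97M-V/def2-TZVP//B3LYP-D3(BJ)/def2-SVP in the gas phase. The blind forecast of 22.0 kcal/mol for the barrier in electronic energy above the reactant at its lowest located minimum at ωB97M-V/def2-TZVP//B3LYP-D3(BJ)/def2-SVP in the gas phase proved 1.5 kcal/mol too low, which counts as a hit.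

From where is that counted? A second starting point exists, and from it the same saddle point has a barrier that comes to 23.5 kcal/mol above the minimum at the reactant end of the path, in electronic energy at ωB97M-V/def2-TZVP//B3LYP-D3(BJ)/def2-SVP in the gas phase.

Then the level of theory, on unchanged geometries. Level after level on the same structures (the saddle point and the minima on both sides, from B3LYP-D3(BJ)/def2-SVP), the barrier in electronic energy above the reactant at its lowest located minimum in the gas phase reads 11.5 kcal/mol at B3LYP-D3(BJ)/def2-SVP, 14.9 kcal/mol at PBE0-D3(BJ)/def2-SVP, 20.6 kcal/mol at PBE0-D3(BJ)/def2-TZVP, 17.5 kcal/mol at ωB97X-D/def2-SVP and 23.5 kcal/mol at ωB97M-V/def2-TZVP. One shift at a time now: set against B3LYP-D3(BJ)/def2-SVP, PBE0-D3(BJ)/def2-SVP//B3LYP-D3(BJ)/def2-SVP raises the barrier, counted from the reactant at its lowest located minimum, by 3.4 kcal/mol; both barriers are in electronic energy in the gas phase. Staying with that functional on the other basis set, set against B3LYP-D3(BJ)/def2-SVP, PBE0-D3(BJ)/def2-TZVP//B3LYP-D3(BJ)/def2-SVP raises the barrier, counted from the reactant at its lowest located minimum, by 9.1 kcal/mol; both barriers are in electronic energy in the gas phase. Switching functional once more, set against B3LYP-D3(BJ)/def2-SVP, ωB97X-D/def2-SVP//B3LYP-D3(BJ)/def2-SVP raises the barrier, counted from the reactant at its lowest located minimum, by 6.0 kcal/mol; both barriers are in electronic energy in the gas phase.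

Solvent comes last. At B3LYP-D3(BJ)/def2-SVP, in electronic energy, a conductor-like polarizable continuum model of acetonitrile in place of the gas phase raises the barrier, counted from the reactant at its lowest located minimum, by 3.1 kcal/mol. With the second acetonitrile model, at B3LYP-D3(BJ)/def2-SVP, in electronic energy, the SMD (solvation model based on density) continuum model of acetonitrile in place of the gas phase raises the barrier, counted from the reactant at its lowest located minimum, by 2.3 kcal/mol. Toluene next: at B3LYP-D3(BJ)/def2-SVP, in electronic energy, a conductor-like polarizable continuum model of toluene in place of the gas phase raises the barrier, counted from the reactant at its lowest located minimum, by 1.8 kcal/mol. And its second model: at B3LYP-D3(BJ)/def2-SVP, in electronic energy, the SMD (solvation model based on density) continuum model of toluene in place of the gas phase moves the barrier, counted from the reactant at its lowest located minimum, by 0.8 kcal/mol: the two values count as about the same.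

So where does the step lead? The path shows a reaction energy of -24.5 kcal/mol between the minima at the two ends of the path, in electronic energy at B3LYP-D3(BJ)/def2-SVP in the gas phase. It also shows a reaction energy of -15.8 kcal/mol between the minima at the two ends of the path, in electronic energy at ωB97M-V/def2-TZVP//B3LYP-D3(BJ)/def2-SVP in the gas phase. The step delivers a reaction energy of -16.4 kcal/mol between the reactant and the product, each at its lowest located minimum, in electronic energy at ωB97M-V/def2-TZVP//B3LYP-D3(BJ)/def2-SVP in the gas phase. The blind forecast of -26.0 kcal/mol for the reaction energy in electronic energy between the reactant and the product, each at its lowest located minimum at ωB97M-V/def2-TZVP//B3LYP-D3(BJ)/def2-SVP in the gas phase proved 9.6 kcal/mol too low.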